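The forecaster could see the two drawn structures, the list of bonds that change, the method and the medium; it could see no energy, no distance and no bond order. The reactant `C[C:7](=O)[n:1]1[n:4][c:2](C)[cH:9][cH:6]1` is a five-membered ring in which N1 and N4 are neighbours. N1 carries the acetyl group through its carbonyl carbon C7, and N4 is joined to C2, the ring carbon that bears a methyl group. In the product `C[C:7](=O)[n:4]1[c:2](C)[cH:9][cH:6][n:1]1` the acetyl group stands on N4. The ring atoms keep their partners throughout. Read from the drawings, N1-C7 breaks and C7-N4 forms, so the acetyl group moves from one nitrogen to the adjacent one, and the link between the two nitrogens remains in place.

The forecaster reasoned that C7 would have to bridge the two nitrogens at the transition state, partly bonded to both. It expected the carbonyl group to take up electron density from the lone pair on N4 while the bond to N1 stretched, and it thought that this would keep the cost under that of the same shift of an alkyl group. Against this, the forecaster argued that the short distance between the nitrogens would force both partial bonds to be long and bent. It also expected the ring to give up part of its stabilisation while the lone pair was engaged in the bridge, so that the barrier should still be a demanding one. The forecaster judged the two nitrogens to be almost equivalent sites. The geometry should therefore be close to symmetric, with the forming bond expected a little shorter than the breaking one. The transition state would on that reasoning be central.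

The geometry comes first. In the optimised reactant the acetyl group is attached with an N1-C7 distance of 1.42 Å at the reactant end of the path, and the migrated group ends with a C7-N4 distance of 1.42 Å at the product end of the path. As for the course between these two minima, the path runs in one stage, and along the path N1-C7 and C7-N4 change together. At the saddle point the new contact appears as a C7-N4 distance of 1.76 Å at the transition state. For this bond, the forecast of 1.90 Å for C7-N4 was 0.14 Å too long, which counts as a hit. The departing contact is found with an N1-C7 distance of 1.75 Å. The forecast of 1.97 Å for N1-C7 was 0.22 Å too long.

The next question is how far the bonding has shifted at that geometry. A convention is needed here: the bond orders are of Wiberg's kind, in the IAO basis and the charges are IAO charges, at B3LYP-D3(BJ)/def2-SVP. The bridging carbon is bound through C7-N4 with a bond order of 0.46 at the transition state and N1-C7 with a bond order of 0.47. Expressed as progress, C7-N4 has covered 44% of the way to its product bond order, while N1-C7 has covered 55% of the way to its product bond order. Within the ring, the calculation finds C2-N4 with a bond order of 1.37 and N1-C6 with a bond order of 1.39, and on the carbon side C2-C9 with a bond order of 1.40 and C6-C9 with a bond order of 1.44. Across the two bonds to C7, the two forming and breaking bonds have made 49% of their change in bond order on average. Concerning the place of the saddle point along the path, the blind forecast that the transition state would be central holds: the transition state is central.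

The energies remain. Their convention is stated once: what follows is electronic energy at M06-2X/def2-TZVP on geometries from B3LYP-D3(BJ)/def2-SVP in the gas phase wherever nothing else is named, with each barrier counted from the minimum at the reactant end of the path. The two ends of the path are separated by a reaction energy of 0.8 kcal/mol in electronic energy between the minima at the two ends of the path at M06-2X/def2-TZVP//B3LYP-D3(BJ)/def2-SVP in the gas phase. The height of the saddle point has been evaluated with three functionals on one set of structures. One of them yields a barrier in electronic energy above the minimum at the reactant end of the path at B3LYP-D3(BJ)/def2-SVP in the gas phase that comes to 44.4 kcal/mol. A second yields a barrier in electronic energy above the minimum at the reactant end of the path at ωB97M-V/def2-TZVP//B3LYP-D3(BJ)/def2-SVP in the gas phase that comes to 43.1 kcal/mol. The third functional leads to a barrier in electronic energy above the minimum at the reactant end of the path at M06-2X/def2-TZVP//B3LYP-D3(BJ)/def2-SVP in the gas phase that comes to 43.5 kcal/mol. On the height of this climb, the blind forecast of 36.0 kcal/mol for the barrier in electronic energy above the minimum at the reactant end of the path at M06-2X/def2-TZVP//B3LYP-D3(BJ)/def2-SVP in the gas phase was 7.5 kcal/mol too low.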